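At the reactant end of the path, before any bond has started to change, there are two separate molecules: an organic azide and an alkyne. The whole change as drawn is `N#CC[N:2]=[N+:5]=[N-:1].CC[C:7]#[C:8]C>>CC[c:7]1[n:1][n:5][n:2](CC#N)[c:8]1C`. The step drawn here, read from left to right, is a 1,3-dipolar cycloaddition of an azide to an alkyne.

What is the azide? The azide `N#CC[N:2]=[N+:5]=[N-:1]` holds a chain of three nitrogens: N2, N5 and N1. N5 stands in the middle of the chain and carries the formal positive charge, and N1 stands at its end and carries the formal negative charge. Both links of the chain are drawn as double bonds. N2 carries the one substituent, a cyanomethyl group: a methylene carbon bonded to N2 and bearing a cyano group.

What is the alkyne? The alkyne `CC[C:7]#[C:8]C` has its triple bond between C7 and C8, inside the carbon chain, and neither of these two atoms carries a hydrogen. C7 bears an ethyl group and C8 bears a methyl group, so the two ends of the triple bond carry different groups.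

Which atoms are joined? Two bonds form: N2-C8 forms, and N1-C7 forms. The nitrogen with the cyanomethyl group meets the carbon with the methyl group. The end nitrogen, which bears no group, meets the carbon with the ethyl group. N5 gains no new partner and bears no group.

What becomes of the bonds already there? No bond breaks in this step, and every atom of the two molecules stays in the product. N5-N1 is drawn double in the azide and C8-C7 is drawn triple in the alkyne. In the product both of them are bonds of the ring.

What comes out at the far end of the path? The product `CC[c:7]1[n:1][n:5][n:2](CC#N)[c:8]1C` is a triazole, a ring of five atoms. Its ring runs from C7 to N1, on to N5 and N2, then to C8 and back to C7. The ethyl group stays on C7, the methyl group on C8 and the cyanomethyl group on N2. The cyano group and its methylene carbon stand outside the ring, and none of their bonds is among those that change.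

How far a bond has come means the share that it has made of its change in Wiberg bond order between the path's two ends; energies are electronic, at B3LYP-D3(BJ)/def2-SVP, in the gas phase, counted from the complex of the two partners. 19.1 kcal/mol up to the saddle point, -68.3 kcal/mol from end to end of the path. The saddle point in numbers: N2-C8 2.28 Å (bond order 0.23) and N1-C7 2.14 Å (bond order 0.31). There the two forming bonds have come 21% of their way on the mean; in its class, 145 steps computed alike, the median is 22% and eight of ten lie between 21% and 24%: this step lies at the lower edge of that span, within a point of its end. Up to a reaction energy of -66.6 kcal/mol, their median, these steps make up the more downhill half, with saddle points at a median of 21%; the other half at 22%: within a point of each other: in this class the two halves do not part; this step is of the more downhill half. Three classes, computed alike and ordered by their median reaction energies, each with that median and, behind it, the median of how far the bonds have come at its saddle points: this step's class, 145 steps: -66.6 kcal/mol, 22%; a [3,3]-sigmatropic rearrangement of an allylic cyanate or thiocyanate to an isocyanate or isothiocyanate, 162 steps: -29.8 kcal/mol, 38%; a Diels-Alder reaction of an azine with an alkene, 210 steps: -7.0 kcal/mol, 42%. In this step's class the bonds have come within 2 points of the class's median in eight of ten or more of the steps: so much to allow for on a next step of the class. At the more reliable ωB97M-V/def2-TZVP the median reaction energy for the Diels-Alder reaction of an azine with an alkene would be about -13 kcal/mol in place of -7.0 kcal/mol.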